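What happens when this bridged bicyclic compound comes apart, and how high is the barrier?

Here is the step as drawn: `C[C@H]1[C@H](C(F)(F)F)[C@H:6]2[CH:5]=[N:8][C@@H:7]1[N:3]=[N:1]2>>C[C@H]1[C@H](C(F)(F)F)[CH:6]=[CH:5][N:8]=[CH:7]1.[N:1]#[N:3]`. C6 carries N1, C5 and the ring carbon bearing the trifluoromethyl group. C7 carries N3, N8 and the ring carbon bearing the methyl group. C6 and C7 are the bridgeheads. N1 and N3 form a doubly bonded bridge between them, C5 and N8 form another, and the two substituted carbons form the third. Two bonds break, C6-N1 and N3-C7. In the drawn products C6-C5 rises to a double bond, C7-N8 rises to a double bond, N8-C5 drops to a single bond, and N1-N3 rises to a triple bond.

As drawn, from left to right, this step is a retro-Diels-Alder loss of dinitrogen from the bridged adduct of an azine and an alkene or allene.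

Here is what a forecaster expected from these structures alone. The forecaster reasoned that free dinitrogen and the gain in ring conjugation would put the product side far below the reactant. So the transition state should come early. The forecaster thought the two carbon-nitrogen bonds would be strong and slow to cut, and it guessed a barrier on that basis. The forecaster reasoned that the lone pair of N8 could feed electron density into C7. It thought the trifluoromethyl group would penalise electron deficiency at C6. So N3-C7 should change before C6-N1. The forecaster judged that any asynchrony would stay moderate, so the path should pass in one stage over one transition state.

Now follow the path from the reactant end. What follows is electronic energy at B3LYP-D3(BJ)/def2-SVP in the gas phase, with each barrier counted from the minimum at the reactant end of the path, wherever nothing else is named. The bond orders are of Wiberg's kind, in the IAO basis and the charges are IAO charges. Look at C6-N1 and N3-C7: 26% into the stretch of the path in which the bonds change, the electronic energy at B3LYP-D3(BJ)/def2-SVP in the gas phase stands at 7.9 kcal/mol above the minimum at the reactant end of the path; C6-N1 is 1.87 Å long (bond order 0.57), N3-C7 is 1.76 Å long (0.62).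

Where does the transition state lie? The transition state lies at 27% of the stretch of the path in which the bonds change. The blind forecast that the transition state would be early holds: the two breaking bonds have made 39% of their change in bond order at the transition state, on average: by that measure (under 40% early, over 60% late) it is early; where it lies on the way, in per cent of the stretch, is another measure.

How high is the barrier? The molecule faces a barrier that comes to 11.5 kcal/mol above the minimum at the reactant end of the path, in electronic energy at ωB97M-V/def2-TZVP//B3LYP-D3(BJ)/def2-SVP in the gas phase. The same saddle point also carries a barrier that comes to 7.9 kcal/mol above the minimum at the reactant end of the path, in electronic energy at B3LYP-D3(BJ)/def2-SVP in the gas phase. The blind forecast of 30.0 kcal/mol for the barrier in electronic energy above the minimum at the reactant end of the path at B3LYP-D3(BJ)/def2-SVP in the gas phase was 22.1 kcal/mol too high.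

Do the two bonds change together or one after the other? C6-N1 reaches half of its change at 32% of the stretch of the path in which the bonds change, and N3-C7 reaches half of its change at 36% of that stretch. The blind forecast that N3-C7 would change before C6-N1 along the path stays open: the calculation does not settle it.

On the shape of the profile, the forecast that the path would run in one stage holds: the path has a single stage.

Then return to C6-N1 and N3-C7: 76% into the stretch of the path in which the bonds change, the electronic energy at B3LYP-D3(BJ)/def2-SVP in the gas phase stands at 12.3 kcal/mol below the minimum at the reactant end of the path; C6-N1 is 2.37 Å long (bond order 0.10), N3-C7 is 2.27 Å long (0.11). The point at 76% of that stretch is not the path's end: its energy stands 21.3 kcal/mol above the minimum at the product end of the path. The calculation gives a reaction energy that comes to -33.6 kcal/mol between the minima at the two ends of the path, in electronic energy at B3LYP-D3(BJ)/def2-SVP in the gas phase.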